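The bond to make in `C[CH2:7]/[C:2](=[CH:3]\C(=O)O)[NH2:4]>>C[CH2:7][CH:3](C(=O)O)[C-:2]=[NH2+:4]` is C7-C3, and the bond to break is C7-C2. By its class are meant the steps of two public data sets, computed anew, that share its pattern of bonds formed, broken and changed in order between the same elements.

The starting material is an open-chain carboxylic acid with a carbon-carbon double bond between C2 and C3. C2 carries the amino group through N4 and the ethyl group through its methylene carbon C7, along with the double bond to C3. C3 carries one hydrogen and the carboxylic acid group. N4 has two hydrogens and is joined to no other heavy atom than C2. The nitrogen stands directly on the double bond, and that makes the molecule an enamine, with the acid group at the other end of the double bond. The drawing of the starting material has no formal charge anywhere.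

The ethyl group is what moves: C7 leaves C2 and ends up on the neighbouring carbon C3, a shift of a carbon group from one end of the double bond to the other. C7-C3 forms and C7-C2 breaks. C2-C3 drops to a single bond. C2-N4 rises to a double bond. At the saddle point C7, C2 and C3 make up a ring of three atoms, and C2-N4 lies outside that ring. The methyl end of the ethyl group and the carboxylic acid group stay as drawn on both sides.

In the product C3 is a saturated carbon bearing the ethyl group, the acid group, its hydrogen and C2. C2 is left with a formal negative charge and N4, still with two hydrogens, has a formal positive charge, so the molecule as drawn is neutral overall.

Both barriers are electronic energies in the gas phase, counted from the minimum at the reactant end of the path, on geometries from B3LYP-D3(BJ)/def2-SVP. At M06-2X/def2-TZVP this step's barrier is 86.6 kcal/mol, at ωB97M-V/def2-TZVP 85.5 kcal/mol: a move by -1.1 kcal/mol. Eight of ten of the 116 steps of its class computed alike show a move between -1.1 kcal/mol and +0.6 kcal/mol, with a median of -0.3 kcal/mol: this step lies at the lower edge of that span. Between M06-2X/def2-TZVP and ωB97M-V/def2-TZVP the class's median move is small, -0.3 kcal/mol: on a next step of this class computed alike it is the allowance that counts: 0.9 kcal/mol around the barrier at M06-2X/def2-TZVP with the median added, as in eight of ten or more of these steps. For this step too the sum came within the allowance: 86.3 kcal/mol, 0.8 kcal/mol from its barrier at ωB97M-V/def2-TZVP; taken as it is, the barrier at M06-2X/def2-TZVP misses that at ωB97M-V/def2-TZVP by 1.1 kcal/mol; this step is itself among the 116 steps counted.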